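The question is how high the barrier of the step `F/[CH:8]=[CH:1]/[CH:4]=[CH2:3].Fc1cccc([CH:9]=[O:7])c1>>Fc1cccc([C@@H:9]2[CH2:3][CH:4]=[CH:1][C@H:8](F)[O:7]2)c1` stands and what its transition state looks like. The forecaster could see the structures, the bonds that change, the level and the medium, and it could see no number of the calculation.

The step drawn here, read from left to right, is a hetero-Diels-Alder reaction of a diene with a heterodienophile. Partner A is `[CH2:3]=[CH:4]/[CH:1]=[CH:8]/F`, which bears C1, C3, C4 and C8, and partner B is `[O:7]=[CH:9]c1cccc(F)c1`, which bears O7 and C9. Partner A is an open chain of four carbons in the order C3, C4, C1, C8, with double bonds at C3-C4 and C1-C8 and a fluorine on C8. C3 is a methylene end with no substituent. Partner B is an aldehyde whose carbon C9 stands on a benzene ring that also bears a fluorine. In the product, C3-C9 and C8-O7 are new bonds and C4-C1 rises to a double bond. C3-C4, C1-C8 and C9-O7 each drop to a single bond. The product holds a ring of six atoms, C9, C3, C4, C1, C8 and O7, with the fluorine still on C8 and the benzene ring on C9.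

The forecaster reasoned that C9 was the electrophilic end of the carbon-oxygen double bond. It argued that the unsubstituted terminus C3 was the more nucleophilic end of partner A and that C3-C9 should lead. The forecaster thought that the fluorine on the benzene ring would help this bond by making the carbonyl more electrophilic. It expected C8-O7 to lag behind, with positive character building at C8 as C3-C9 formed and the lone pairs of the fluorine on C8 donating into it. The forecaster pictured a strongly asynchronous transition state, with the distance at C8-O7 noticeably longer than the one at C3-C9. The forecaster judged the carbon-oxygen double bond to be a reluctant partner for a diene. It thought that the fluorine on C8 would deactivate partner A. It expected a slow step on both counts. The forecaster pictured one forming bond as partly made and the other as scarcely begun. It concluded that the transition state would be central overall, neither reactant-like nor product-like.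

The calculation opens with the orbitals of the separate partners. Partner A brings the HOMO of partner A at -6.5 eV at B3LYP-D3(BJ)/def2-SVP and the LUMO of partner A at -0.9 eV at B3LYP-D3(BJ)/def2-SVP. Partner B brings the HOMO of partner B at -7.3 eV at B3LYP-D3(BJ)/def2-SVP and the LUMO of partner B at -2.1 eV at B3LYP-D3(BJ)/def2-SVP. The gap from the HOMO of partner A to the LUMO of partner B at B3LYP-D3(BJ)/def2-SVP, 4.4 eV, is smaller than the gap from the HOMO of partner B to the LUMO of partner A at B3LYP-D3(BJ)/def2-SVP, 6.4 eV.

Now the path. Along the path the bonds change in one stage. In the calculation the reacting atoms at the saddle point form a ring of six atoms, in the endo shape. The optimised structure has C3-C9 at 2.09 Å at the transition state. The forecast of 2.10 Å for C3-C9 is 0.01 Å longer than the calculated value and counts as a hit. At the oxygen end of the ring, the same structure has C8-O7 at 1.96 Å. The forecast of 2.50 Å for C8-O7 is 0.54 Å longer than the calculated value. The guess that C8-O7 would be noticeably longer than C3-C9 does not hold: C8-O7 is the shorter of the two. The finished ring carries C3-C9 at 1.54 Å at the product end of the path and C8-O7 at 1.38 Å.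

How far have the bonds come at the saddle point? Bond orders are Wiberg bond orders in the IAO basis and charges are IAO charges, at B3LYP-D3(BJ)/def2-SVP. Within partner A, the computed structure shows C4-C1 with a bond order of 1.45 at the transition state, C3-C4 with a bond order of 1.40 and C1-C8 with a bond order of 1.37. Within partner B, the carbonyl bond appears as C9-O7 with a bond order of 1.40. The two new bonds show C3-C9 with a bond order of 0.44 and C8-O7 with a bond order of 0.37. C3-C9 has made 45% of its change in bond order, and C8-O7 has made 36% of its change in bond order. The two forming bonds have made 40% of their change in bond order on average. The blind forecast that the transition state would be central holds: this is a central transition state.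

Now the energies. Unless something else is named, an energy here is an electronic energy at M06-2X/def2-TZVP on geometries from B3LYP-D3(BJ)/def2-SVP in the gas phase and a barrier is counted from the separated molecules. The step as a whole comes to a -28.7 kcal/mol reaction energy at M06-2X/def2-TZVP//B3LYP-D3(BJ)/def2-SVP in the gas phase, in electronic energy, between the separate, relaxed molecules of the two sides. Going from the gas phase to a conductor-like polarizable continuum model of acetonitrile at B3LYP-D3(BJ)/def2-SVP, in electronic energy, raises the barrier, counted from the separated molecules, by 1.2 kcal/mol. Going from the gas phase to the SMD (solvation model based on density) continuum model of toluene at B3LYP-D3(BJ)/def2-SVP, in electronic energy, moves the barrier, counted from the separated molecules, by 0.7 kcal/mol: the two values count as about the same. The remaining question is the height of the climb, and the barrier in electronic energy above the separated molecules in the gas phase, always with the saddle point and the minima on both sides as optimised at B3LYP-D3(BJ)/def2-SVP, comes to 16.8 kcal/mol at B3LYP-D3(BJ)/def2-SVP, 16.4 kcal/mol at B3LYP-D3(BJ)/6-31G(d), 14.3 kcal/mol at PBE0-D3(BJ)/def2-SVP, 23.3 kcal/mol at ωB97X-D/def2-TZVP and 21.1 kcal/mol at M06-2X/def2-TZVP. The blind forecast of 27.0 kcal/mol for the barrier in electronic energy above the separated molecules at M06-2X/def2-TZVP//B3LYP-D3(BJ)/def2-SVP in the gas phase lies 5.9 kcal/mol over the calculated value.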